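`C1CC1[NH2+:5][BH3-:1].CC/[CH:7]=[N:4]/C>>C1CC1[NH:5][BH2:1].CC[CH2:7][NH:4]C`

`C1CC1[NH2+:5][BH3-:1].C/[N:4]=[CH:7]/C1CC1>>C1CC1[NH:5][BH2:1].C[NH:4][CH2:7]C1CC1`

The pair shown is made of two reactions of a single class: from left to right as drawn, a transfer of two hydrogens from an amine borane to an imine each time.

Between the two reactions, one group changes: C7 carries an ethyl group in the ethyl member and a cyclopropyl group in the cyclopropyl member. The left-hand side of each reaction holds two molecules. One is the amine borane, in which B1 is bonded to N5 and bears H1, while N5 bears H5 and a three-membered carbon ring; B1 has a negative and N5 a positive formal charge. This ring on N5 appears in both members and is separate from the group on C7. The other molecule is the imine, in which C7 is doubly bonded to N4 and N4 bears a methyl group. The right-hand side also holds two molecules: a neutral compound in which B1 is bonded to N5, and a secondary amine containing C7 and N4. The right-hand side has the new bonds H5-N4 and H1-C7; H5-N5 and B1-H1 are gone. C7-N4 is a double bond on the left-hand side and a single bond on the right-hand side. The changed group sits directly on C7 on both sides, and C7 is an atom whose bonds change.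

Right-hand side less left-hand side, taken between the separate, relaxed molecules of the two sides: that is either member's reaction energy; structures are not part of the comparison: reactants and products are those optimised at B3LYP-D3(BJ)/def2-SVP for both levels; neither the kind of energy nor the medium changes: each number is an electronic reaction energy in the gas phase; which member has the lower, that is the more negative, reaction energy is said only for differences above 1.0 kcal/mol.

The ethyl member's reaction energy at B3LYP/def2-SVP amounts to -26.3 kcal/mol, the cyclopropyl member's to -24.3 kcal/mol; the ethyl member's reaction energy is the lower of the two, by 2.0 kcal/mol.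

The reaction energies at B3LYP-D3(BJ)/def2-SVP are -25.7 kcal/mol (the ethyl member) and -23.8 kcal/mol (the cyclopropyl member); the ethyl member's reaction energy is the lower of the two, by 1.9 kcal/mol.

On paper, the cyclopropyl member's reaction forwards and the ethyl member's backwards add up to an exchange, whose energy is the cyclopropyl member's reaction energy less the ethyl member's.

The ethyl member's reaction energy shifts by +0.6 kcal/mol between B3LYP/def2-SVP and B3LYP-D3(BJ)/def2-SVP; the cyclopropyl member's shifts by +0.5 kcal/mol: the difference goes from +2.0 kcal/mol to +1.9 kcal/mol, a change of 0.1 kcal/mol.

Within the class (151 counted pairs from 125 reactions), one reaction energy shifts by 0.3 kcal/mol and a pair's difference by 0.2 kcal/mol (median sizes); in eight pairs out of ten the difference changes by 0.7 kcal/mol at most; 97 pairs can be ranked at B3LYP/def2-SVP, and at B3LYP-D3(BJ)/def2-SVP the ranking is unchanged in 89, reversed in none and lost, as too close, in 8; this pair was itself counted.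

If the pair is a new one of this class, the difference at B3LYP/def2-SVP serves as the estimate at B3LYP-D3(BJ)/def2-SVP, to within 0.7 kcal/mol eight times out of ten; of the 97 ranked pairs the ranking survives in 89; the 0.2 kcal/mol of a difference compares with 0.3 kcal/mol for a reaction energy on its own: larger, though not double; what is measured is the change of level, not the error of either level.

This pair's own difference changes by 0.1 kcal/mol between the two settings, within the rule's 0.7 kcal/mol; and the ethyl member keeps the lower reaction energy from B3LYP/def2-SVP to B3LYP-D3(BJ)/def2-SVP.

How often such an estimate holds was counted on some computed cases of the class; for further cases it may hold less often.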